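Bonds to account for in `O=[N+]([O-])/[CH:3]=[CH:7]/[CH:2]=[CH2:6].C/[N:4]=[CH:8]/C1OCCO1>>C[N:4]1[CH2:6][CH:2]=[CH:7][C@H:3]([N+](=O)[O-])[C@@H:8]1C1OCCO1`: C3-C8 forms and C6-N4 forms, and those are the two new bonds. Around them the double bonds of the drawing shift. C3-C7 drops to a single bond, C2-C6 drops to a single bond, C8-N4 drops to a single bond, and C7-C2 rises to a double bond. Every pair of atoms bonded on the left stays bonded on the right. C3 carries the nitro group, C8 carries the dioxolane ring, and N4 carries the methyl group. The diene contributes C3, C7, C2 and C6; the heterodienophile contributes C8 and N4. The product ring holds six atoms, running N4, C6, C2, C7, C3, C8 and back to N4. The step drawn here, read from left to right, is a hetero-Diels-Alder reaction of a diene with a heterodienophile. The transition state is endo, with the reacting atoms in a ring of six.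

One saddle point, several correct numbers. When someone says "the barrier" of this step, which number do they mean? How high is it in bare electronic energy? Where does it land as the other kinds of energy come in? And how far does it move on the same geometries with a different method?

Start with the convention: energies are given in electronic energy at ωB97M-V/def2-TZVP//B3LYP-D3(BJ)/def2-SVP in the gas phase and a barrier is counted from the separated molecules, unless something else is named. Bare electronic energy is the base, and the calculation finds a barrier that comes to 21.7 kcal/mol in electronic energy above the separated molecules at ωB97M-V/def2-TZVP//B3LYP-D3(BJ)/def2-SVP in the gas phase. Put zero-point energy in and the step shows a barrier that comes to 24.0 kcal/mol in electronic energy with zero-point energy above the separated molecules at ωB97M-V/def2-TZVP//B3LYP-D3(BJ)/def2-SVP in the gas phase. Enthalpy is the next rung, with a barrier that comes to 23.0 kcal/mol in enthalpy above the separated molecules at ωB97M-V/def2-TZVP//B3LYP-D3(BJ)/def2-SVP in the gas phase. Free energy is the rung above that, and its harmonic form gives a barrier that comes to 38.6 kcal/mol in free energy (harmonic, 1 atm) above the separated molecules at ωB97M-V/def2-TZVP//B3LYP-D3(BJ)/def2-SVP in the gas phase. The treatment of low modes after Grimme places each vibration's entropy between that of a harmonic oscillator and that of a free rotor, closer to the rotor the softer the vibration, while zero-point energy and enthalpy stay harmonic. Treated that way, free energy comes out as a barrier that comes to 38.8 kcal/mol in free energy (low modes after Grimme, 1 atm) above the separated molecules at ωB97M-V/def2-TZVP//B3LYP-D3(BJ)/def2-SVP in the gas phase. Last comes the standard state: the harmonic form now gives a barrier that comes to 36.7 kcal/mol in free energy (harmonic, 1 M) above the separated molecules at ωB97M-V/def2-TZVP//B3LYP-D3(BJ)/def2-SVP in the gas phase, and the low-mode form gives a barrier that comes to 36.9 kcal/mol in free energy (low modes after Grimme, 1 M) above the separated molecules at ωB97M-V/def2-TZVP//B3LYP-D3(BJ)/def2-SVP in the gas phase.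

Now the method, with the geometries held still. Keeping the structures of the saddle point and of the minima on both sides as B3LYP-D3(BJ)/def2-SVP gave them, the barrier in electronic energy above the separated molecules in the gas phase is 13.2 kcal/mol at B3LYP-D3(BJ)/def2-SVP, 27.2 kcal/mol at B3LYP/6-31G(d), 19.6 kcal/mol at B3LYP-D3(BJ)/def2-TZVP, 18.1 kcal/mol at M06-2X/6-311+G(d,p) and 21.7 kcal/mol at ωB97M-V/def2-TZVP. Each of these can also be read as a shift from the geometry's own level. To begin with, going from B3LYP-D3(BJ)/def2-SVP to B3LYP/6-31G(d)//B3LYP-D3(BJ)/def2-SVP, in electronic energy in the gas phase, raises the barrier, counted from the separated molecules, by 14.0 kcal/mol. Next, going from B3LYP-D3(BJ)/def2-SVP to B3LYP-D3(BJ)/def2-TZVP//B3LYP-D3(BJ)/def2-SVP, in electronic energy in the gas phase, raises the barrier, counted from the separated molecules, by 6.4 kcal/mol. Then, going from B3LYP-D3(BJ)/def2-SVP to M06-2X/6-311+G(d,p)//B3LYP-D3(BJ)/def2-SVP, in electronic energy in the gas phase, raises the barrier, counted from the separated molecules, by 4.9 kcal/mol.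

Where does the step lead? The step shows a reaction energy of -27.0 kcal/mol in electronic energy between the minima at the two ends of the path at B3LYP-D3(BJ)/def2-SVP in the gas phase. The step also shows a reaction energy of -28.4 kcal/mol in electronic energy between the minima at the two ends of the path at ωB97M-V/def2-TZVP//B3LYP-D3(BJ)/def2-SVP in the gas phase.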